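The bonds to be made in `C[N-:5][N+:1]#[C:4]c1cc(F)cc(F)c1.c1csc([CH:8]=[O:9])c1>>C[N:5]1[N:1]=[C:4](c2cc(F)cc(F)c2)[O:9][C@@H:8]1c1cccs1` are C4-O9 and N5-C8. None is drawn as breaking; O9-C8 drops to a single bond, and C4-N1, drawn triple on the left, is drawn double on the right. The step drawn here, read from left to right, is a 1,3-dipolar cycloaddition of a nitrile imine to a carbonyl group. Here, partner A is `C[N-:5][N+:1]#[C:4]c1cc(F)cc(F)c1`, which bears N1, C4 and N5, and partner B is `[O:9]=[CH:8]c1cccs1`, which bears C8 and O9.

The chain of partner A runs from C4 through N1 to N5, and its two end atoms are the ones that take up new partners. C4 carries a phenyl ring with two fluorine atoms, N5 carries a methyl group, and N1 bears no substituent. In partner B, C8 carries a hydrogen and a thiophene ring, and O9 carries nothing else. The product is a five-membered ring.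

How long are the two new bonds at the saddle point? The optimised structure has C4-O9 at 2.08 Å and N5-C8 at 2.18 Å at the transition state. The closed ring has C4-O9 measuring 1.37 Å at the product end of the path and N5-C8 measuring 1.47 Å.

In what follows, by bond order is meant the Wiberg bond order in the IAO basis, by charge the IAO charge, at B3LYP-D3(BJ)/def2-SVP. How far has each new bond come? Here the bond order of C4-O9 at the transition state, 0.25, and that of N5-C8, 0.30, are about the same. The two bonds drawn as multiple appear at the saddle point as C4-N1 with a bond order of 2.07 at the transition state and O9-C8 with a bond order of 1.54. Where does this place the saddle point on the path? On average the two forming bonds stand at 26% of their change in bond order, and the transition state is early. In the calculation, along the path the bonds change in one stage.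

Which partner gives electrons? Partner A has given up 0.15 e of charge at the transition state, and partner B has taken up 0.15 e of charge at the transition state.

Energies come next, and energies are given in free energy (harmonic, 1 atm) at ωB97M-V/def2-TZVP//B3LYP-D3(BJ)/def2-SVP in the gas phase and a barrier is counted from the complex of the two partners, unless something else is named. What does it cost to bend each partner into shape? The electronic distortion energy of partner A at B3LYP-D3(BJ)/def2-SVP in the gas phase, 15.9 kcal/mol, is larger than that of partner B, 5.3 kcal/mol. Against that cost stands an electronic interaction energy of -20.7 kcal/mol between the two distorted partners at the transition state at B3LYP-D3(BJ)/def2-SVP in the gas phase.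

How high is the barrier, and where does the step end? The calculation gives a 12.3 kcal/mol barrier in free energy (harmonic, 1 atm) above the complex of the two partners at ωB97M-V/def2-TZVP//B3LYP-D3(BJ)/def2-SVP in the gas phase. For the end of the step, the computed result is a reaction energy that comes to -45.6 kcal/mol in free energy (harmonic, 1 atm) between the minima at the two ends of the path at ωB97M-V/def2-TZVP//B3LYP-D3(BJ)/def2-SVP in the gas phase.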